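The forecaster could see the structures, the bonds that change, the level and the medium, and it could see no number of the calculation. The step as drawn is `C/C(c1ccccn1)=[C:1]1\[CH2:3][C:9](=O)[O:8]1>>CC(c1ccccn1)=[C:1]=[CH2:3].O=[C:9]=[O:8]`. The step drawn here, read from left to right, is a loss of carbon dioxide from a 4-alkylidene beta-lactone to an allene. The reactant holds a four-membered ring with one oxygen atom. Its members are the carbonyl carbon C9, the ring oxygen O8, the alkylidene carbon C1 and the methylene carbon C3. Outside the ring, C1 carries a double bond to a carbon that bears a methyl group and a pyridyl ring, and C9 carries its carbonyl oxygen. The drawn products are an allene and carbon dioxide. The ring bonds C3-C9 and O8-C1 break. C3-C1 rises to a double bond; C1 is the central carbon of the allene and C3 its methylene end. C9-O8 rises to a double bond, and C9 and O8 leave with the carbonyl oxygen as carbon dioxide.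

The forecaster reasoned that both ring bonds would stretch at once and that the new pi bonds would be only partly formed at the crest. The forecaster judged the step to be accessible by heat yet costly. The forecaster expected relief from the exocyclic double bond in the mistaken belief that C1 already holds a geometry close to that of the allene, whereas C1 is trigonal in the ring and linear in the allene. The forecaster expected further relief from conjugation with the pyridyl ring. The forecaster judged O8-C1 to be the more polar ring bond and expected it to stretch further than C3-C9. The pyridyl ring was thought, probably wrongly, to take up charge through conjugation and so to encourage this unevenness; the breaking O8-C1 bond is orthogonal to the pi system that the alkene shares with that ring. C3-C9 should lengthen less, the forecaster argued, on the mistaken premise that C9 would otherwise carry positive charge with no comparable stabilization; in fact the lone pairs of its oxygens would stabilize such a charge. The forecaster concluded that the transition state would stand in the middle of the path.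

The calculation locates a saddle point with a single imaginary frequency of 723i cm-1, and the path runs in one stage. How high is that saddle point? Energies are given in electronic energy at ωB97M-V/def2-TZVP//B3LYP-D3(BJ)/def2-SVP in the gas phase, unless something else is named, and a barrier is counted from the minimum at the reactant end of the path. On the geometries optimised at B3LYP-D3(BJ)/def2-SVP, the saddle point's and those of the minima on both sides, the barrier in electronic energy above the minimum at the reactant end of the path in the gas phase comes to 47.8 kcal/mol at B3LYP-D3(BJ)/def2-SVP, 55.7 kcal/mol at M06-2X/6-31G(d), 53.5 kcal/mol at PBE0-D3(BJ)/def2-SVP, 51.9 kcal/mol at ωB97X-D/def2-TZVP and 52.1 kcal/mol at ωB97M-V/def2-TZVP. The blind forecast of 31.0 kcal/mol for the barrier in electronic energy above the minimum at the reactant end of the path at ωB97M-V/def2-TZVP//B3LYP-D3(BJ)/def2-SVP in the gas phase came out 21.1 kcal/mol too low. The overall balance of the step is a reaction energy in electronic energy between the minima at the two ends of the path at ωB97M-V/def2-TZVP//B3LYP-D3(BJ)/def2-SVP in the gas phase that comes to -1.1 kcal/mol.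

How far have the ring bonds stretched at the saddle point? The optimised reactant has a C3-C9 distance of 1.53 Å at the reactant end of the path, and the optimised saddle point has a C3-C9 distance of 1.76 Å at the transition state. The forecast of 1.95 Å for C3-C9 came out 0.19 Å too long. The carbon-oxygen ring bond is the next question. The optimised reactant has an O8-C1 distance of 1.41 Å at the reactant end of the path, and the saddle point has an O8-C1 distance of 2.24 Å at the transition state. The forecast of 2.15 Å for O8-C1 came out 0.09 Å too short, which counts as a hit.

The bonding at the crest comes next. Bond orders are Wiberg bond orders in the IAO basis and charges are IAO charges, at B3LYP-D3(BJ)/def2-SVP. The optimised saddle point has C3-C9 with a bond order of 0.58 at the transition state and O8-C1 with a bond order of 0.16. For the bonds of the allene and of carbon dioxide, the same structure has C3-C1 with a bond order of 1.30 and C9-O8 with a bond order of 1.47. Measured against the whole path, C3-C9 has made 38% of its change in bond order, and O8-C1 has made 83% of its change in bond order. The motion across the saddle point divides between the ring bonds: C3-C9 makes up 64% of the stretching of the two breaking bonds in the imaginary mode, and O8-C1 makes up 36% of the stretching of the two breaking bonds in the imaginary mode. On average the two breaking bonds stand at 61% of their change in bond order at the transition state. The blind forecast that the transition state would be central does not hold: the saddle point is late.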